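How far does the barrier of this step depend on the level of theory, and where do we start?

Start with the drawing, because everything else hangs on it: `COC(=O)[CH:2]=[N+:7]=[N-:6].COC(=O)C[C:9]#[C:1]C>>COC(=O)C[C:9]1=[C:1](C)[C@@H:2](C(=O)OC)[N:7]=[N:6]1`. Look at the groups around the reacting atoms. In the left-hand molecule, C2 carries one hydrogen and a methyl ester group, and it is bonded to N7. N7 bears the formal positive charge and is bonded to the terminal N6, which bears the formal negative charge. In the partner, C1 and C9 are joined by a triple bond. C1 carries a methyl group, and C9 carries a methylene group that leads on to a second methyl ester group.

The step drawn here, read from left to right, is a 1,3-dipolar cycloaddition of a diazo compound to an alkyne.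

Two bonds form, C2-C1 and N6-C9, and a five-membered ring closes in the product. C2-N7 drops to a single bond, and C1-C9 drops to a double bond.

The saddle point and the minima on both sides were optimised at B3LYP-D3(BJ)/def2-SVP. Every other level here is a single point on those geometries. That leaves three questions for you and me. How high is the barrier at the level of the geometry? What do the other two levels give? How large is each shift?

Unless the sentence names something else, read every energy as electronic energy at B3LYP-D3(BJ)/def2-SVP in the gas phase and every barrier as measured from the separated molecules.

The calculation starts us with a 15.6 kcal/mol barrier at B3LYP-D3(BJ)/def2-SVP in the gas phase, in electronic energy, above the separated molecules. Taking the next basis set in turn, the step has a 14.5 kcal/mol barrier at B3LYP-D3(BJ)/6-31G(d)//B3LYP-D3(BJ)/def2-SVP in the gas phase, in electronic energy, above the separated molecules. The third level assigns it a 20.1 kcal/mol barrier at B3LYP-D3(BJ)/def2-TZVP//B3LYP-D3(BJ)/def2-SVP in the gas phase, in electronic energy, above the separated molecules.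

Now look at the whole step, from the two starting molecules to the product. The level of the geometry assigns it a -47.2 kcal/mol reaction energy at B3LYP-D3(BJ)/def2-SVP in the gas phase, in electronic energy, between the separate, relaxed molecules of the two sides. The second level gives a -50.8 kcal/mol reaction energy at B3LYP-D3(BJ)/6-31G(d)//B3LYP-D3(BJ)/def2-SVP in the gas phase, in electronic energy, between the separate, relaxed molecules of the two sides. The third level gives a -41.5 kcal/mol reaction energy at B3LYP-D3(BJ)/def2-TZVP//B3LYP-D3(BJ)/def2-SVP in the gas phase, in electronic energy, between the separate, relaxed molecules of the two sides.

Back to the barrier, then, and to your question of how large each shift is, taking the levels in the same order. Set against B3LYP-D3(BJ)/def2-SVP, B3LYP-D3(BJ)/6-31G(d)//B3LYP-D3(BJ)/def2-SVP lowers the barrier, counted from the separated molecules, by 1.1 kcal/mol; both barriers are in electronic energy in the gas phase. For the third level, set against B3LYP-D3(BJ)/def2-SVP, B3LYP-D3(BJ)/def2-TZVP//B3LYP-D3(BJ)/def2-SVP raises the barrier, counted from the separated molecules, by 4.5 kcal/mol; both barriers are in electronic energy in the gas phase. Outside that comparison, ωB97M-V/def2-TZVP, which benchmarks usually find more accurate, gives this step a barrier of 21.0 kcal/mol and a reaction energy of -49.8 kcal/mol on the same geometries.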